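The ring of atoms in which the bonds change at the transition state of `[CH2:7]=[S+:2][O-:3].C[C:1](C)=[CH:9]C(F)(F)F>>C[C:1]1(C)[O:3][S:2][CH2:7][C@@H:9]1C(F)(F)F` has five members, C7, S2, O3, C1 and C9, and that transition state is endo. Three of these atoms come from `[CH2:7]=[S+:2][O-:3]`, a chain in which the methylene end C7 is doubly bonded to S2. S2 bears a formal positive charge and is singly bonded to O3, which bears a formal negative charge. The other two atoms come from `C[C:1](C)=[CH:9]C(F)(F)F`, whose double bond joins C1 to C9. C1 carries two methyl groups; C9 carries one hydrogen and the trifluoromethyl group. The ends of the chain are C7 and O3, and the ends of the alkene are C1 and C9, so two ways of pairing the ends can be drawn. The product `C[C:1]1(C)[O:3][S:2][CH2:7][C@@H:9]1C(F)(F)F` shows which pairing is taken here: O3 is bonded to C1, and C7 is bonded to C9. The oxygen thus sits on the carbon with the two methyl groups, and the methylene carbon sits on the carbon with the trifluoromethyl group. Reading round the drawn product gives C1, O3, S2, C7, C9 and back to C1, with sulfur between the oxygen and the methylene carbon. C9 is a stereocentre in the product, drawn with one defined configuration. The formal charges on S2 and O3 are gone from the drawing of the product, and every atom of its ring is neutral. Two new bonds arise in the same step, C7-C9 and O3-C1. C7-S2 drops to a single bond, and C9-C1 drops to a single bond. No bond of the drawing breaks. Energies are electronic, at B3LYP-D3(BJ)/def2-SVP; the barrier is counted from the complex of the two partners; each number in a solvent rests on single points at the gas-phase geometries and is set against the gas phase; 0.5 kcal/mol or less counts as about the same. For this step the calculation finds a barrier of 14.4 kcal/mol in the gas phase. C1 keeps its two methyl groups and C9 its trifluoromethyl group throughout the step. In acetonitrile the conductor-like model raises the barrier by 0.2 kcal/mol and SMD lowers it by 0.6 kcal/mol: the first counts as about the same as in the gas phase. In toluene the conductor-like model raises the barrier by 0.1 kcal/mol and SMD lowers it by 0.5 kcal/mol: both count as about the same as in the gas phase. Acetonitrile and toluene leave the barrier about where the other does, 0.1 kcal/mol apart, both in the conductor-like model. Charges are IAO charges. The labelled atoms are C1 and C9 of the alkene and C7, S2 and O3 of the chain, and at them C7-C9 and O3-C1 form and C7-S2 and C9-C1 drop to single bonds. At the transition state the labelled atoms bear 0.38 e less charge, signs aside, than at the reactant end of the path. Take 100 steps computed alike whose labelled atoms bear over 0.10 e less charge, signs aside, at the transition state: acetonitrile in the conductor-like model lowers the barrier in 30 of them, leaves it about the same in 35 and raises it in 35; this step is among the 35 with about the same barrier; in SMD acetonitrile lowers this step's barrier. The def2-SVP basis is too small for the bonds of oxidised sulfur. On the same geometries the more reliable ωB97M-V/def2-TZVP gives this step a gas-phase barrier of 22.6 kcal/mol.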